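The problem as it is set: take the step `[H]/[N:4]=[C:6](\[N:1]=C/C)[CH2:5][OH:9]>>[O:9]=[CH2:5].CC=[N+:1]=[C-:6][NH2:4]`. How high is the barrier above the reactant, and what is the reaction energy? The convention of the answer comes next. Bond orders (Wiberg, IAO basis) and IAO charges are ours, at B3LYP-D3(BJ)/def2-SVP on the geometries of the RGD1 data set. The saddle point and the energies are that set's own: electronic energies at B3LYP-D3/TZVP in the gas phase, each side as the set optimised it, each molecule on its own. The set assigned the saddle point to this reaction with a trained classifier, and it reports no path followed from it at a DFT level.

I read the structures before anything else. The reactant `[H]/[N:4]=[C:6]([CH2:5][OH:9])\[N:1]=C/C` carries a hydroxymethyl group on C6. In the products the former H9 sits on N4, so N4-H9 forms. O9-H9 breaks. C5-C6 breaks, and C5 leaves with O9 as `[CH2:5]=[O:9]`. What remains is `CC=[N+:1]=[C-:6][NH2:4]`. The reacting atoms H9, O9, C5, C6 and N4 close a ring of five atoms at the transition state. That is the kind of saddle point I commit to.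

Now, how high? The forecaster reasoned that the remaining fragment is a high-energy species, so the barrier should sit above a large energy cost. It expected the bent hydrogen transfer in the small ring to add to that cost. The forecaster thought the transfer of H9 to N4 the easier part, so N4-H9 should be a little over a normal length for such a bond. It reasoned that the cleavage of C5-C6 would set the maximum, and that this bond should be strongly stretched. The forecaster pictured the two carbons as still interacting at long range.

I turn to the energies. The calculation gives a barrier above the reactant that comes to 52.2 kcal/mol. On the height of the climb, the blind forecast of 70.0 kcal/mol for the barrier lies 17.8 kcal/mol over the calculated value. The products lie at a 41.1 kcal/mol reaction energy. For the way back I note a reverse barrier above the separate products that comes to 11.2 kcal/mol.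

Where does the saddle point stand? The saddle point is late. How far have the bonds come? On average the three forming and breaking bonds stand at 94% of their change in bond order at the transition state.

Next the geometry. The optimised saddle point has N4-H9 at 1.02 Å and C5-C6 at 2.73 Å and O9-H9 at 2.06 Å. The forecast of 1.10 Å for N4-H9 is 0.08 Å longer than the calculated value and counts as a hit. As for the carbon-carbon separation, the forecast of 2.15 Å for C5-C6 is 0.58 Å shorter than the calculated value.

The answer: a barrier of 52.2 kcal/mol above the reactant at B3LYP-D3/TZVP; a reaction energy of 41.1 kcal/mol at B3LYP-D3/TZVP.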